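Swap the group on the carbon that closes the ring, and how far does the barrier move? Take the pentafluorophenyl member, `CO[C:6](=[O:4])[N-:5][N+:2]#[C:3]c1c(F)c(F)c(F)c(F)c1F>>CO[c:6]1[o:4][c:3](-c2c(F)c(F)c(F)c(F)c2F)[n:2][n:5]1`, and set the acetoxymethyl member beside it, `CO[C:6](=[O:4])[N-:5][N+:2]#[C:3]COC(C)=O>>CO[c:6]1[o:4][c:3](COC(C)=O)[n:2][n:5]1`.

Both reactants are built the same way. C6 carries a methoxy group and the carbonyl oxygen O4. C6 is also bonded to N5, which bears a negative charge. N5 is bonded to N2, which bears a positive charge, and N2 is triply bonded to C3. O4 reaches across to C3, C3-O4 forms, and the open chain is tied up. The products `CO[c:6]1[n:5][n:2][c:3](-c2c(F)c(F)c(F)c(F)c2F)[o:4]1` and `CO[c:6]1[n:5][n:2][c:3](COC(C)=O)[o:4]1` each carry a five-membered ring with one oxygen and two nitrogens in it. C3-N2 starts out drawn triple and C6-O4 starts out drawn double, and each ends up inside the ring.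

The one thing that differs is the group on C3: a six-carbon ring with five fluorines in one member, a methylene end carrying an acetoxy group in the other. That group sits directly on an atom that gains a bond. Does the barrier respond to the swap? Does the new bond look any different at the transition state? And does the energy of the whole step move as well?

For the energies that come, unless something else is named, an energy here is an electronic energy at ωB97M-V/def2-TZVP on geometries from B3LYP-D3(BJ)/def2-SVP in the gas phase and a barrier is counted from the minimum at the reactant end of the path. In the calculation, going from the pentafluorophenyl member to the acetoxymethyl member lowers the barrier in electronic energy above the minimum at the reactant end of the path at ωB97M-V/def2-TZVP//B3LYP-D3(BJ)/def2-SVP in the gas phase by 1.6 kcal/mol, from 8.3 kcal/mol to 6.7 kcal/mol. The first member also comes with a barrier for the pentafluorophenyl member of 12.0 kcal/mol in electronic energy above the minimum at the reactant end of the path at B3LYP-D3(BJ)/def2-SVP in the gas phase, and the second with a barrier for the acetoxymethyl member of 9.2 kcal/mol in electronic energy above the minimum at the reactant end of the path at B3LYP-D3(BJ)/def2-SVP in the gas phase.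

Now to the transition states themselves. For any word on how far the bonds have moved, the bond orders are of Wiberg's kind, in the IAO basis, at B3LYP-D3(BJ)/def2-SVP. On the position of the saddle point along the path, the transition state is early in both members.

The swapped group stands on C3. The next bond to ask about is C3-O4, the one that forms. How far apart are those two atoms at the saddle point? In the optimised structures, C3-O4 at the transition state of the pentafluorophenyl member, 2.15 Å, is shorter than that bond at the transition state of the acetoxymethyl member, 2.24 Å.

Where does each step end up once the ring is closed? Here the calculation has the reaction energy in electronic energy between the minima at the two ends of the path at ωB97M-V/def2-TZVP//B3LYP-D3(BJ)/def2-SVP in the gas phase for the pentafluorophenyl member, -26.9 kcal/mol, is higher than that for the acetoxymethyl member, -32.8 kcal/mol.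

And the C3-O4 distance at the transition state, does it go along with the barrier?

In this pair the lower barrier in electronic energy above the minimum at the reactant end of the path at ωB97M-V/def2-TZVP//B3LYP-D3(BJ)/def2-SVP in the gas phase goes with the longer C3-O4 distance at the transition state.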